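The question is what barrier the step `N[N@H+:3]1C=[CH:2][CH2:5]/[C:1]1=C(\[O-])O>>O=C(O)[C:1]#[CH:5].N[NH:3]C=[CH2:2]` has to cross and what the structure at its crest looks like.

The forecaster could see the structures, the list of bonds that change, the level and the medium; it could see no number of the calculation. The drawing itself is open to anyone. The reactant is a five-membered ring made of N3, C1, C5, C2 and one further carbon. N3 bears an amino group, a hydrogen and a formal positive charge. C1 carries an exocyclic double bond to a carbon that holds a formally negative oxygen and a hydroxyl group, and C5 holds H5. Three bonds break as drawn: N3-C1, C2-C5 and H5-C5. One bond forms, C2-H5, and C1-C5 is drawn as a triple bond on the far side of the arrow, while the exocyclic double bond at C1 drops to a single bond and the bond to the formally negative oxygen rises to a double bond. The ring opens into two neutral molecules, `C#CC(=O)O` and `C=CNN`.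

The forecaster reasoned that the charge-separated reactant should lie high in energy and that the fragmentation should relieve this. The forecaster judged the hydrogen shift coupled to the C2-C5 cleavage to be the costly part. It reasoned that H5 would have to travel between two carbons that are separating at that moment. The forecaster concluded that this motion should decide the height of the barrier despite the relief of charge. On the geometry, the forecaster reasoned that the negative end pushing into C1 should help expel the cationic nitrogen. For that reason N3-C1 was thought to be already stretched at the saddle point. The forecaster expected C2-C5 to be extended to a similar degree since both carbons would have to separate around the hydrogen in flight. The forecaster concluded that the saddle point should be central because both ring bonds should be partly broken and the triple bond only partly formed.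

Now the calculation, beginning with the energy. Unless something else is named, an energy here is an electronic energy at ωB97M-V/def2-TZVP on geometries from B3LYP-D3(BJ)/def2-SVP in the gas phase, and a barrier is counted from the minimum at the reactant end of the path. Keeping the structures of the saddle point and of the minima on both sides as B3LYP-D3(BJ)/def2-SVP gave them, the barrier in electronic energy above the minimum at the reactant end of the path in the gas phase is 70.0 kcal/mol at B3LYP-D3(BJ)/def2-SVP, 76.0 kcal/mol at M06-2X/def2-TZVP and 75.7 kcal/mol at ωB97M-V/def2-TZVP. The blind forecast of 40.0 kcal/mol for the barrier in electronic energy above the minimum at the reactant end of the path at ωB97M-V/def2-TZVP//B3LYP-D3(BJ)/def2-SVP in the gas phase lies 35.7 kcal/mol under the calculated value. The whole step comes with a reaction energy in electronic energy between the minima at the two ends of the path at ωB97M-V/def2-TZVP//B3LYP-D3(BJ)/def2-SVP in the gas phase that comes to -8.4 kcal/mol.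

What of the ring bond to nitrogen? The optimised structures have N3-C1 at 1.54 Å at the reactant end of the path and N3-C1 at 1.49 Å at the transition state. The forecast of 2.00 Å for N3-C1 is 0.51 Å longer than the calculated value.

How far has the carbon-carbon ring bond gone? Its two values are C2-C5 at 1.52 Å at the reactant end of the path and C2-C5 at 2.39 Å at the transition state. The forecast of 2.10 Å for C2-C5 is 0.29 Å shorter than the calculated value.

And the hydrogen in motion? Its two contacts are H5-C5 at 1.29 Å and C2-H5 at 1.49 Å.

There remains the question of how far each bond has come, and for it by bond order is meant the Wiberg bond order in the IAO basis, by charge the IAO charge, at B3LYP-D3(BJ)/def2-SVP. C2-C5 has covered 72% of the way to its product bond order at the transition state, and C2-H5 has covered 40% of the way to its product bond order. H5-C5 has covered 39% of the way to its product bond order, and N3-C1 has covered -5% of the way to its product bond order. The four forming and breaking bonds have made 37% of their change in bond order on average. The link between the two alkyne carbons of the new acid fragment shows a bond order of 1.58 for C1-C5. Along the path C2-H5 and H5-C5 change together. The path runs in two stages through a single transition state, with no minimum between them. On the position of the crest along the path, the blind forecast that the transition state would be central does not hold: the saddle point is early.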